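Let us look at what sits on the reacting atoms in `[CH3:3][OH:1].C/[N:6]=[CH:8]/CC(F)(F)F>>[CH2:3]=[O:1].C[NH:6][CH2:8]CC(F)(F)F`. N6 carries a methyl group. C8 carries a methylene that bears the trifluoromethyl group. On the other partner, C3 carries O1 and nothing but hydrogens, and H1 sits on O1. H3-C3 and O1-H1 break, H3-C8 and H1-N6 form, C3-O1 rises to a double bond and C8-N6 drops to a single bond.

The step drawn here, read from left to right, is an uncatalysed transfer of two hydrogens from an alcohol to an imine.

What should we make of this before any number? The forecaster reasoned that a hydride leaving a saturated carbon with no catalyst present would be intrinsically demanding. It thought the carbon-hydrogen bond of the alcohol would be strong and unpolarised. The forecaster argued that the trifluoromethyl group would ease hydride arrival at C8 and weaken the basicity of N6, and that these effects would roughly cancel. For the two ends of the step, the forecaster mistakenly reasoned that hydrogenating a carbonyl group would release slightly more energy than hydrogenating an imine, whereas with like substituents the imine usually releases more. It reasoned that alkyl substitution on the imine carbon would stabilise the imine a little further. The forecaster concluded that the step would be uphill.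

Now we fix our convention: unless something else is named, an energy here is an electronic energy at ωB97M-V/def2-TZVP on geometries from B3LYP-D3(BJ)/def2-SVP in the gas phase, and a barrier is counted from the separated molecules. For the saddle point the calculation finds a barrier of 30.9 kcal/mol in electronic energy above the separated molecules at ωB97M-V/def2-TZVP//B3LYP-D3(BJ)/def2-SVP in the gas phase. The blind forecast of 38.0 kcal/mol for the barrier in electronic energy above the separated molecules at ωB97M-V/def2-TZVP//B3LYP-D3(BJ)/def2-SVP in the gas phase came out 7.1 kcal/mol too high.

Let us walk through the kinds of energy, still counting from the same zero. With zero-point energy we write a barrier of 29.5 kcal/mol in electronic energy with zero-point energy above the separated molecules at ωB97M-V/def2-TZVP//B3LYP-D3(BJ)/def2-SVP in the gas phase. Enthalpy brings a barrier of 28.4 kcal/mol in enthalpy above the separated molecules at ωB97M-V/def2-TZVP//B3LYP-D3(BJ)/def2-SVP in the gas phase. Then comes free energy, with a barrier of 41.4 kcal/mol in free energy (harmonic, 1 atm) above the separated molecules at ωB97M-V/def2-TZVP//B3LYP-D3(BJ)/def2-SVP in the gas phase.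

Grimme's treatment of low modes places each vibration's entropy between that of a harmonic oscillator and that of a free rotor, the softer the vibration the closer to the rotor, while zero-point energy and enthalpy stay harmonic. With that treatment we write a barrier of 41.7 kcal/mol in free energy (low modes after Grimme, 1 atm) above the separated molecules at ωB97M-V/def2-TZVP//B3LYP-D3(BJ)/def2-SVP in the gas phase.

The standard state comes next on our board. The harmonic treatment now gives a barrier of 39.5 kcal/mol in free energy (harmonic, 1 M) above the separated molecules at ωB97M-V/def2-TZVP//B3LYP-D3(BJ)/def2-SVP in the gas phase, and the low-mode treatment gives a barrier of 39.8 kcal/mol in free energy (low modes after Grimme, 1 M) above the separated molecules at ωB97M-V/def2-TZVP//B3LYP-D3(BJ)/def2-SVP in the gas phase.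

Now the starting point of the count. At the reactant end of the path the two partners sit as a complex, and that minimum is a zero of its own. From it we have a barrier of 39.5 kcal/mol in electronic energy above the complex of the two partners at ωB97M-V/def2-TZVP//B3LYP-D3(BJ)/def2-SVP in the gas phase. In free energy with the low-mode treatment, the same complex gives a barrier of 37.4 kcal/mol in free energy (low modes after Grimme, 1 M) above the complex of the two partners at ωB97M-V/def2-TZVP//B3LYP-D3(BJ)/def2-SVP in the gas phase. Counted from the complex of the two partners the barrier in electronic energy at B3LYP-D3(BJ)/def2-SVP in the gas phase is 14.3 kcal/mol higher than counted from the separated molecules. Keep basis-set superposition in mind: with a double-zeta basis, partners that sit close use each other's basis functions, so the complex and the saddle point both come out a few kcal/mol too low relative to the separated molecules.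

Where does the step lead? The calculation finds a reaction energy of 4.8 kcal/mol in electronic energy between the minima at the two ends of the path at B3LYP-D3(BJ)/def2-SVP in the gas phase. We also write down a reaction energy of 3.5 kcal/mol in electronic energy between the minima at the two ends of the path at ωB97M-V/def2-TZVP//B3LYP-D3(BJ)/def2-SVP in the gas phase. The board closes with a reaction energy of -0.4 kcal/mol in electronic energy between the separate, relaxed molecules of the two sides at ωB97M-V/def2-TZVP//B3LYP-D3(BJ)/def2-SVP in the gas phase. The blind forecast of 5.0 kcal/mol for the reaction energy in electronic energy between the separate, relaxed molecules of the two sides at ωB97M-V/def2-TZVP//B3LYP-D3(BJ)/def2-SVP in the gas phase came out 5.4 kcal/mol too high.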